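`[H]/N=[CH:9]/[O:3]/[CH:7]=[CH:6]\C`

C9-C6 has to form and C9-O3 has to break in the step `[H]/N=[CH:9]/[O:3]/[CH:7]=[CH:6]\C>>[H]/N=[CH:9]/[CH:6](C)[CH:7]=[O:3]`. Read the two structures atom by atom. On the reactant side, C9 carries the nitrogen through a double bond and reaches the rest of the molecule through O3; O3 is joined to C7, and C7 is joined by a double bond to C6, which bears the methyl group. On the product side, O3 is bonded to C7 alone, and C9 is bonded to C6, which bears the methyl group and stays joined to C7. Two further bonds go with this exchange: C7-O3 rises to a double bond, and C7-C6 drops to a single bond. So C9 moves from O3 to C6, the other end of the chain O3, C7, C6. C9, O3, C7 and C6 are the reacting atoms, and in the transition state they form a ring of four atoms.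

Nothing here can be taken on trust, so the questions come one at a time. What has to be known about this shift? Where along the path does the transition state lie? How high is it? And do the two bonds, the one forming and the one breaking, change together or one after the other? Each of these needs a number from the calculation, and each number needs its convention. Unless something else is named, an energy here is an electronic energy at B3LYP-D3(BJ)/def2-SVP in the gas phase, and a barrier is counted from the minimum at the reactant end of the path. The bond orders are of Wiberg's kind, in the IAO basis.

The atoms to watch are C9, O3 and C6, and the two distances from C9 carry the story. The calculation reports that at 25% of the stretch of the path in which the bonds change the electronic energy at B3LYP-D3(BJ)/def2-SVP in the gas phase is 54.9 kcal/mol above the minimum at the reactant end of the path, with C9-C6 at 2.45 Å (bond order 0.06), C9-O3 at 1.64 Å (0.71).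

Next comes the saddle point itself. Where does it lie? The transition state comes at 44% of the stretch of the path in which the bonds change, and judged by how far the bond changes have come, the transition state is central. How high does it stand? The saddle point carries a 71.4 kcal/mol barrier in electronic energy above the minimum at the reactant end of the path at B3LYP-D3(BJ)/def2-SVP in the gas phase, beside a 72.0 kcal/mol barrier in electronic energy above the minimum at the reactant end of the path at ωB97M-V/def2-TZVP//B3LYP-D3(BJ)/def2-SVP in the gas phase.

The height leaves the sequence open. What do the two bonds do between them? The path runs in one stage, and along the path C9-O3 changes before C9-C6. To put a place on each bond, C9-O3 is half changed at 33% of the stretch of the path in which the bonds change, and C9-C6 is half changed at 66% of that stretch.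

A further point, on the other side of the saddle point, has to show what stands between C9, O3 and C6 there. Which of the two links from C9 carries the bond order now? The calculation has it that at 75% of the stretch of the path in which the bonds change the electronic energy at B3LYP-D3(BJ)/def2-SVP in the gas phase is 49.0 kcal/mol above the minimum at the reactant end of the path, with C9-C6 at 1.99 Å (bond order 0.62), C9-O3 at 2.30 Å (0.08). At 75% of that stretch the path is not yet at its end: the energy there lies 52.7 kcal/mol above the minimum at the product end of the path. The step comes with a reaction energy in electronic energy between the minima at the two ends of the path at B3LYP-D3(BJ)/def2-SVP in the gas phase that comes to -3.7 kcal/mol.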